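`C[C:8]([CH:5]=[CH2:4])=[C:7](N)N`

Two amino groups on C7, a methyl group on the neighbouring C8 and a methylene end at C4: that is what you can read off this drawing, `C[C:8]([CH:5]=[CH2:4])=[C:7](N)N>>C[C:8]1=[CH:5][CH2:4][C:7]1(N)N`. The steps of one class all share one pattern of changing bonds between the same elements; in this step a carbon-carbon bond forms, a carbon-carbon single bond becomes a double bond and two carbon-carbon double bonds become single bonds; the members are steps that start from one molecule, taken from a public data set and computed anew. Membership goes by the changing bonds and by which of them share an atom, not by what else the molecule bears; the largest member has 10 non-hydrogen atoms. What is the reactant? You have an open chain of four carbons, C4, C5, C8 and C7, with two double bonds, C4-C5 and C8-C7, joined through the single bond C8-C5. C7 is the end of the chain that carries both amino groups, and it is doubly bound to C8. C8 is the branch point, bearing the methyl group. C5 bears one hydrogen, and C4 bears two. Which bonds change? C7-C4 forms, between the two ends of the chain. C7-C8 drops to a single bond, C5-C4 drops to a single bond, and C8-C5 rises to a double bond. At the saddle point these four carbons form a ring of four atoms. And the product? What is new in it is a four-membered ring with a double bond inside it: C7 now bears two amino groups and two ring carbons, C8 bears the methyl group on the double bond, C5 bears one hydrogen on that double bond, and C4 is a ring methylene. One level throughout, B3LYP-D3(BJ)/def2-SVP, gas phase, geometries and harmonic frequencies included; in this class one molecule passes through the saddle point; each barrier is taken from the minimum at the reactant end of the path. Zero-point energy is what a molecule's vibrations keep at absolute zero; a barrier takes in its change from starting point to saddle point. For this step the calculation gives 43.1 kcal/mol in electronic energy and 41.4 kcal/mol with zero-point energy: its correction is -1.7 kcal/mol. 344 steps counted for the class: a median correction of -1.3 kcal/mol, four in five between -1.8 kcal/mol and -0.8 kcal/mol; this step's correction lies inside that range. On a further step of the class take 1.3 kcal/mol off the electronic barrier and keep a margin of 0.5 kcal/mol: that held in at least four of five counted steps. Here: 41.8 kcal/mol with the median correction, 41.4 kcal/mol by the calculation: 0.4 kcal/mol apart, inside the margin.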